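`[Pd+:4](<-[OH:2][B-:6]1([c:5]2ccc(F)cc2)OCCO1)(<-[P:3](c1ccccc1)(C)C)[c:1]1cc2[C@]3(c4c(Oc2cn1)ccc(c4)-c1cc(F)cnc1)N=C(N)OC3`

Three bonds on Pd4 persist across this step: one to C1 of a pyridine ring, one to P3, and one to O2, a hydroxyl oxygen that also carries B6. Also intact on both sides are the five-membered ring joining B6 through two oxygens to an ethylene bridge, the spiro carbon with its amino-substituted ring, and the fluoropyridyl group on the far edge of the fused ether framework. The step itself is `[Pd+:4](<-[OH:2][B-:6]1([c:5]2ccc(F)cc2)OCCO1)(<-[P:3](c1ccccc1)(C)C)[c:1]1cc2[C@]3(c4c(Oc2cn1)ccc(c4)-c1cc(F)cnc1)N=C(N)OC3>>[Pd:4]([c:5]1ccc(F)cc1)([c:1]1ncc2Oc3ccc(cc3[C@]3(c2c1)COC(N)=N3)-c1cc(cnc1)F)(<-[P:3](C)(c1ccccc1)C)<-[OH:2][B:6]1OCCO1`. The change drawn is a transmetalation from boron to palladium. In the first drawing B6 holds four groups, namely the fluorophenyl ring, O2 and the two ring oxygens, while in the second it holds three oxygens alone. The structures and energies were taken from a neural network potential, OrbMol v2. The travelling group is the fluorophenyl ring: C5 leaves B6 for Pd4. P3 belongs to dimethylphenylphosphine. What stands opposite the arriving carbon on Pd4? How far along is each bond at the saddle point? Do the oxygens at B6 open out as the carbon departs? What does the passage cost in energy, and does either side end lower? At the start C5 is bound to B6 and already reaches the fourth site on Pd4. At the start the angle Pd4-C5-B6 is 87°, at the saddle point 77°. Pd4-C5 moves from 2.35 Å through 2.16 Å at the saddle point to 2.06 Å, and C5-B6 moves from 1.64 Å at the start to 2.02 Å at the saddle. The potential aims to copy ωB97M-V with def2-TZVPD. Around Pd4, C5 faces P3 and O2 faces C1 at the saddle. At the transition state the angle P3-Pd4-C5 is 179°, at the end 176°. On the departing side, at the start the total of the angles between the oxygens at B6 is 326°, at the transition state 342°, at the end 360°. One distance serves as a fixed reference: Pd4-C1 stays at 1.97 Å throughout. The scale is gas-phase electronic energy, from the starting form. The transfer carries a barrier of 12.6 kcal/mol. The path began from one initial conformer. The end minus the start is 0.5 kcal/mol, too little to call one the lower. This is a single step of the cycle, from a complex taken as already formed.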